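Which bonds change in this step, and what does its barrier say for a next step of its class? On the left of `COCC1CC[C:2](=[O+:8][O-:9])CC1>>COCC1CC[C:2]2(CC1)[O:8][O:9]2`, C2 is a member of a six-membered carbon ring, and its two ring neighbours are methylene groups. The step drawn here, read from left to right, is a closure of a carbonyl oxide to a dioxirane. The ring carbon across from C2 carries a methoxymethyl group, three ring bonds from C2 along either side. Beyond its two ring neighbours, C2 bears the exocyclic oxygen O8, joined to it by a double bond, and it has no hydrogen. O8 carries a formal positive charge and is singly bonded to the terminal oxygen O9, which carries a formal negative charge. C2, O8 and O9 make an open chain with C2 at one end and O9 at the other. The step joins those two ends: C2-O9 forms, and C2-O8 drops to a single bond. The new ring of the product has three members, one carbon and two oxygens. C2 now bears both oxygens and is a spiro centre shared with the carbon ring, and neither oxygen carries a formal charge. Geometries from B3LYP-D3(BJ)/def2-SVP; on them electronic energies in the gas phase, barriers from the reactant at its lowest located minimum. At M06-2X/def2-TZVP this step's barrier is 24.2 kcal/mol, at ωB97M-V/def2-TZVP 21.6 kcal/mol: a move by -2.6 kcal/mol. In its class the 32 steps computed alike have a median move of -2.5 kcal/mol; between -2.8 kcal/mol and -2.3 kcal/mol fall eight of ten moves: this step lies inside that span. The barrier at ωB97M-V/def2-TZVP of a next step computed alike is estimated by its barrier at M06-2X/def2-TZVP with the class's median added, give or take 0.3 kcal/mol: in the class itself that held for eight of ten or more of the steps. This step's own two misses: 2.6 kcal/mol with nothing added, 0.1 kcal/mol with the median added (21.7 kcal/mol against 21.6 kcal/mol); the second is within the allowance. This step is not among the 32 steps counted.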